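What changes in this step, bond by bond, when these two molecules join?

Read the drawing from left to right: `CC[CH:2]=[C:6]=O.O=[C:4]=[CH:7]Cl>>CC[C@@H:2]1[C:6](=O)[C@@H:7](Cl)[C:4]1=O`.

As drawn, from left to right, this step is a [2+2] cycloaddition of two ketenes to a cyclobutane-1,3-dione.

On the left stand the two ketenes, each a chain of carbon, carbon and oxygen joined by two double bonds. An ethyl group sits on C2 of one ketene, and a chlorine atom sits on C7 of the other. C6 and C4 are the middle carbons of the two chains, each with a double bond to its oxygen. On the right stands one molecule, a four-membered ring of carbon atoms, running C2, C6, C7, C4. Two bonds are new there. C2-C4 forms between the ethyl-bearing carbon of one ketene and the middle carbon of its partner. C6-C7 forms between the middle carbon of the ethyl ketene and the chlorine-bearing carbon. C2-C6 drops to a single bond, and C7-C4 drops to a single bond. C2 and C7 are drawn as stereocentres in the product.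

Throughout this class two molecules become one; the level is B3LYP-D3(BJ)/def2-SVP in the gas phase, for geometries and harmonic frequencies too; both reaction energies are taken between the separate, relaxed molecules of the two sides, the reactant side's energy being taken off the product side's.

In electronic energy the reaction energy is -32.4 kcal/mol, with zero-point energy -28.9 kcal/mol: this step's correction comes to +3.5 kcal/mol.

The correction is a change in zero-point energy, the energy that every vibration keeps even at absolute zero: where two molecules join, part of their translation and rotation turns into new vibrations, which add to the product side's zero-point energy.

Across all classes, over 22,029 computed steps in which two molecules become one (none larger than 28 non-hydrogen atoms), around a median of +4.5 kcal/mol, four in five of the corrections lie from +3.4 kcal/mol to +5.6 kcal/mol; a step of an unknown class can go by this: add 4.5 kcal/mol to its electronic reaction energy, give or take 1.1 kcal/mol. That count is mostly of cycloadditions, though, and a whole class of any kind can lie outside its margin.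

+3.4 kcal/mol is the median correction of 52 counted steps of this one class; four in five of them lie from +3.2 kcal/mol to +3.7 kcal/mol; the step told here stands inside that range.

The reaction energy with zero-point energy of a further step of this class is estimated by its electronic reaction energy plus 3.4 kcal/mol, the margin being 0.3 kcal/mol, that range's farthest reach from its median; a margin here is on the correction alone, not on the reaction energy's own accuracy.

On this step the coarser rule gives -27.9 kcal/mol against -28.9 kcal/mol computed: 1.0 kcal/mol apart, inside the coarser rule's margin of 1.1 kcal/mol.

By the class's rule the estimate is -32.4 kcal/mol plus 3.4 kcal/mol, or -29.0 kcal/mol: a gap of 0.1 kcal/mol to the computed -28.9 kcal/mol, inside that rule's margin of 0.3 kcal/mol; the nearer estimate is the class's.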